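Let's begin at the reactant end of the path, where every bond is still as drawn on the left, and read the structures together. Here is the step: `CC(C)/[CH:4]=[S+:7]/[O-:5].Fc1cccc([C:2]#[CH:3])c1>>CC(C)[C@@H:4]1[S:7][O:5][CH:3]=[C:2]1c1cccc(F)c1`. Look at `CC(C)/[CH:4]=[S+:7]/[O-:5]`. C4 carries an isopropyl group and one hydrogen and is double-bonded to S7; S7 bears the formal positive charge, and O5, singly bonded to S7, bears the formal negative charge. Now look at `Fc1cccc([C:2]#[CH:3])c1`. C2 and C3 share a triple bond, C2 carries a phenyl ring with a fluorine meta to it, and C3 carries one hydrogen. The step drawn here, read from left to right, is a 1,3-dipolar cycloaddition of a sulfine (a thiocarbonyl oxide) to an alkyne.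

Turn to the right side, `CC(C)[C@@H:4]1[S:7][O:5][CH:3]=[C:2]1c1cccc(F)c1`. You will find a ring of five atoms there: C4, S7, O5, C3 and C2. Two bonds form to close it, C4-C2 and O5-C3. C4-S7 drops to a single bond, and C2-C3, triple on the left, is drawn double in the ring. C4 keeps its isopropyl group and its hydrogen, C2 keeps the fluorinated phenyl ring, C3 keeps its hydrogen, and S7 and O5 stay bonded to each other. Neither S7 nor O5 carries a formal charge on the right, and C4 is drawn as a stereocentre.

You need two conventions for the walk along the path. For the energies: what follows is electronic energy at B3LYP-D3(BJ)/def2-SVP in the gas phase wherever nothing else is named, with each barrier counted from the complex of the two partners. For the bonds: bond orders are Wiberg bond orders in the IAO basis. Along the path the bonds change in one stage.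

Where does the transition state lie? The transition state lies at 36% of the stretch of the path in which the bonds change. Judged by how far the bond changes have come, the transition state is early. How high is that transition state? In the calculation the climb comes out as a 17.6 kcal/mol barrier in electronic energy above the complex of the two partners at B3LYP-D3(BJ)/def2-SVP in the gas phase. A second calculation on the same saddle point gives a 26.3 kcal/mol barrier in electronic energy above the complex of the two partners at ωB97M-V/def2-TZVP//B3LYP-D3(BJ)/def2-SVP in the gas phase.

Now move on along the path to C4-C2 and O5-C3: how long are they there, and what bond orders do they carry? At 51% of the stretch of the path in which the bonds change the electronic energy at B3LYP-D3(BJ)/def2-SVP in the gas phase is 12.3 kcal/mol above the complex of the two partners, with C4-C2 at 2.23 Å (bond order 0.48), O5-C3 at 1.75 Å (0.66).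

Stay with C4-C2 and O5-C3 and go on once more: what do they show toward the close of the stretch? At 99% of that stretch the energy is -38.0 kcal/mol, with C4-C2 at 1.60 Å (bond order 0.94), O5-C3 at 1.38 Å (1.05). The point at 99% of that stretch is not the path's end: its energy stands 20.2 kcal/mol above the minimum at the product end of the path. For the step the calculation finds a reaction energy of -58.2 kcal/mol in electronic energy between the minima at the two ends of the path at B3LYP-D3(BJ)/def2-SVP in the gas phase. Oxidised sulfur needs a larger basis than def2-SVP. B3LYP-D3(BJ)/def2-SVP puts this step's reaction energy too low: on the same geometries ωB97M-V/def2-TZVP gives -47.4 kcal/mol.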